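Reading `C1CC1[C:9]([CH:1]=[CH2:8])=[O:4].C[C:6]1=[CH:5]C1>>C[C@:6]12C[C@H:5]1[O:4][C:9](C1CC1)=[CH:1][CH2:8]2` from left to right, the bonds to be made are C8-C6 and O4-C5. As drawn, from left to right, this step is a hetero-Diels-Alder reaction of a heterodiene with an alkene.

The molecule on the left, `[CH2:8]=[CH:1][C:9](=[O:4])C1CC1`, is a ketone: O4 sits on the carbonyl carbon C9, and C9 carries a cyclopropyl group and a vinyl group, with C1 as the inner vinyl carbon and C8 as its methylene end. The molecule on the right, `C[C:6]1=[CH:5]C1`, is a methylcyclopropene: C6 and C5 share the double bond of a three-membered ring, C6 carries the methyl group, C5 carries a hydrogen, and the third ring atom is a methylene carbon.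

Nothing is drawn as breaking outright. C9-O4 drops to a single bond, C8-C1 drops to a single bond, C6-C5 drops to a single bond, and C1-C9 rises to a double bond. The product, `C[C@@:6]12[CH2:8][CH:1]=[C:9](C3CC3)[O:4][C@@H:5]1C2`, is one bicyclic molecule: a six-membered ring of C6, C5, O4, C9, C1 and C8, fused at C6-C5 to the three-membered ring. The cyclopropyl group stands on C9, the methyl group stands on C6, and C8 is a methylene carbon.

The geometries come from B3LYP-D3(BJ)/def2-SVP and stay the same at both levels; each reaction energy is taken between the separate, relaxed molecules of the two sides; the comparison is of electronic energies in the gas phase. This step's reaction energy is -44.0 kcal/mol at B3LYP/def2-SVP and -51.1 kcal/mol at B3LYP-D3(BJ)/def2-SVP; the shift is -7.1 kcal/mol. In this class, with 174 steps counted, the median shift is -6.8 kcal/mol, with eight of ten between -8.8 kcal/mol and -5.6 kcal/mol; not among those counted, this step lies inside that span. For a further step of this class, the estimate of the reaction energy at B3LYP-D3(BJ)/def2-SVP is the value at B3LYP/def2-SVP less 6.8 kcal/mol, usually to within 2.0 kcal/mol, that span's farthest reach from its median; the margin is on the shift between the two levels alone, not on how accurate either level is. This step by the rule: -44.0 kcal/mol less 6.8 kcal/mol comes to -50.8 kcal/mol, against -51.1 kcal/mol at B3LYP-D3(BJ)/def2-SVP, 0.3 kcal/mol away, inside the margin.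

How often such an estimate holds was counted on some computed cases of the class; for further cases it may hold less often.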